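`CC(C)/[CH:8]=[S+:6]/[O-:3].C[C:1](C1CC1)=[CH2:5]>>CC(C)[C@@H:8]1[S:6][O:3][C@:1](C)(C2CC2)[CH2:5]1`

`CC(C)/[CH:8]=[S+:6]/[O-:3].CCO[C:1](C)=[CH2:5]>>CCO[C@@:1]1(C)[O:3][S:6][C@@H:8](C(C)C)[CH2:5]1`

One class holds both reactions shown: taken from left to right as drawn, either one is a 1,3-dipolar cycloaddition of a sulfine (a thiocarbonyl oxide) to an alkene.

The single change between the two structures is the group on C1: a cyclopropyl group in the cyclopropyl member and an ethoxy group, attached through its oxygen, in the ethoxy member. The left-hand side of each reaction holds two separate molecules. One is the sulfine, a chain of C8, S6 and O3 with an isopropyl group on C8, a formal positive charge on S6 and a formal negative charge on O3. The other is an alkene whose double bond joins C1 to the methylene carbon C5, with a methyl group on C1 beside the varied group. The right-hand side of each reaction holds one molecule with a ring of five atoms: C8, S6, O3, C1 and C5. The bonds C8-C5 and O3-C1 are new on that side. C8-S6 drops to a single bond; C5-C1 drops to a single bond as well. The formal charges on S6 and O3 are gone. The varied group sits directly on C1, an atom whose bonds change: on an alkene carbon on the left-hand side, and on a ring carbon bonded to O3 on the right-hand side.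

Structures are not part of the comparison: reactants and products are the gas-phase ones in both media; which member has the lower, that is the more negative, reaction energy is said only for differences above 1.0 kcal/mol; both reaction energies are defined alike: the difference between the separate, relaxed molecules of the two sides, with the left-hand side subtracted; the level B3LYP-D3(BJ)/def2-SVP and electronic energy are common to the four reaction energies.

The cyclopropyl member's reaction energy in the gas phase amounts to -47.6 kcal/mol, the ethoxy member's to -48.8 kcal/mol: a difference of 1.2 kcal/mol, and the ethoxy member lies lower.

The cyclopropyl member has a reaction energy of -45.6 kcal/mol in a conductor-like polarizable continuum model of toluene, the ethoxy member one of -46.7 kcal/mol; the ethoxy member's reaction energy is the lower of the two, by 1.1 kcal/mol.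

On paper, the ethoxy member's reaction forwards and the cyclopropyl member's backwards add up to an exchange, whose energy is the ethoxy member's reaction energy less the cyclopropyl member's.

The step from the gas phase to the conductor-like model of toluene changes the reaction energy of the cyclopropyl member by +2.0 kcal/mol and that of the ethoxy member by +2.1 kcal/mol; with its sign, the difference is -1.2 kcal/mol before and -1.1 kcal/mol after the change, 0.1 kcal/mol apart.

The count for this class covers 480 pairs built from 376 reactions: 0.3 kcal/mol is the median size of a difference's change, 1.8 kcal/mol that of a reaction energy's shift; in eight pairs out of ten the change is 0.5 kcal/mol or less; ranking is possible in the gas phase for 374 pairs: in the conductor-like model of toluene the ranking comes out the same in 364, opposite in none, too close to call in 10; this pair is part of that count.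

On a further pair from this class, take the difference as it stands in the gas phase and use that value in the conductor-like model of toluene: eight pairs out of ten stay within 0.5 kcal/mol; of the 374 ranked pairs the ranking survives in 364; the 0.3 kcal/mol of a difference compares with 1.8 kcal/mol for a reaction energy on its own: at least double; the accuracy of the continuum model is not what these counts test.

This pair: a change of 0.1 kcal/mol in the difference, within the 0.5 kcal/mol that covers eight pairs in ten; the ethoxy member stays the lower member, in the gas phase and in the conductor-like model of toluene.

How often such an estimate holds was counted on some computed cases of the class; for further cases it may hold less often.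

The def2-SVP basis is too small for the bonds of oxidised sulfur. B3LYP-D3(BJ)/def2-SVP puts the gas-phase reaction energies too low: on the same geometries ωB97M-V/def2-TZVP gives -39.0 kcal/mol for the cyclopropyl member and -39.3 kcal/mol for the ethoxy member.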